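`C[C:9]([S:1][CH2:4][CH:6]=[CH2:8])=[CH2:3]`

One position varies in this series, C9, and four groups are tried on it. The methyl member starts from `C=CCSC(=C)C`, the methoxy member from `C=CCSC(=C)OC`, the methylthio member from `C=CCSC(=C)SC` and the phenyl member from `C=CCSC(=C)c1ccccc1`. What has to be known before any comparison is whether these four are really one reaction. The labelled equation of the methyl member is `C[C:9]([S:1][CH2:4][CH:6]=[CH2:8])=[CH2:3]>>C[C:9](=[S:1])[CH2:3][CH2:8][CH:6]=[CH2:4]`, and the other three carry the same labels on their reacting atoms. In each of them C3-C8 forms and S1-C4 breaks, and the reacting atoms form a ring of six atoms: S1, C4, C6, C8, C3 and C9. As drawn, C9-S1 rises to a double bond and C3-C9 drops to a single bond. At the other end of the chain, C4-C6 rises to a double bond and C6-C8 drops to a single bond.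

Where does the difference sit? The varied group hangs on C9, a member of that ring, bonded to both S1 and C3. It belongs to neither the bond that forms nor the bond that breaks. The drawings sort the members by the atom joined to C9: carbon in the methyl and phenyl members, oxygen in the methoxy member, sulfur in the methylthio member. The drawing names atoms and bonds, and it gives no size for anything. That leaves a list of open questions. How high is each barrier? Where on the path does the saddle point stand? How far have the bonds come there, and how evenly? What does the whole step amount to in energy? The test for each quantity is plain: name it, then look at all four members at once.

Energies need a convention, and here it is this: the level is ωB97M-V/def2-TZVP//B3LYP-D3(BJ)/def2-SVP in the gas phase and the energies are given in electronic energy, unless something else is named; a barrier is counted from the reactant at its lowest located minimum. How high is the climb for a carbon-bound group beside an oxygen-bound one? In the calculation, the barrier in electronic energy above the reactant at its lowest located minimum at ωB97M-V/def2-TZVP//B3LYP-D3(BJ)/def2-SVP in the gas phase for the methyl member, 26.1 kcal/mol, is higher than that for the methoxy member, 23.7 kcal/mol. And for the other two, the phenyl member beside the methylthio member? Here the barrier in electronic energy above the reactant at its lowest located minimum at ωB97M-V/def2-TZVP//B3LYP-D3(BJ)/def2-SVP in the gas phase for the phenyl member, 25.8 kcal/mol, is higher than that for the methylthio member, 22.7 kcal/mol. How wide is the whole field? The four barriers span a range of 3.4 kcal/mol between the lowest and the highest value of the barrier in electronic energy above the reactant at its lowest located minimum at ωB97M-V/def2-TZVP//B3LYP-D3(BJ)/def2-SVP in the gas phase in the series. Beside it stands a range of 3.3 kcal/mol between the lowest and the highest value of the barrier in electronic energy above the reactant at its lowest located minimum at B3LYP-D3(BJ)/def2-SVP in the gas phase in the series.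

What does the saddle point look like? Any statement on bonds and charges rests on a convention of its own: the charges are IAO charges and the bond orders are of Wiberg's kind, in the IAO basis, at B3LYP-D3(BJ)/def2-SVP. Where on the path does it stand? The transition state is central in all four members. How far have the two reacting bonds come? For the two members with carbon joined to C9, the two forming and breaking bonds have made 48% of their change in bond order on average at the transition state of the methyl member, and the two forming and breaking bonds have made 47% of their change in bond order on average at the transition state of the phenyl member. For the members with oxygen and sulfur in that place, the two forming and breaking bonds have made 40% of their change in bond order on average at the transition state of the methoxy member, and the two forming and breaking bonds have made 43% of their change in bond order on average at the transition state of the methylthio member.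

How evenly do the two bonds change? In rising order of the synchronicity at the transition state: the methoxy member, 0.86, and the methyl member, 0.90, and the methylthio member, 0.91, about the same; the phenyl member, 0.97. The phenyl member has a fact of its own: S1-C4 and C3-C8 are about equally far along at the transition state of the phenyl member. How long is the breaking bond at that point? In rising order of the length of S1-C4 at the transition state: the methylthio member, 2.27 Å, and the methoxy member, 2.28 Å, and the phenyl member, 2.29 Å, about the same; the methyl member, 2.34 Å.

Two atoms of the ring remain to be asked about, the two that flank C9. For the carbon of the pair, in rising order of the charge on C3 at the transition state: the methoxy member, -0.29 e; the methylthio member, -0.26 e, and the methyl member, -0.25 e, and the phenyl member, -0.24 e, about the same. For the sulfur, in rising order of the charge on S1 at the transition state: the methoxy member, -0.07 e, and the methyl member, -0.06 e, about the same; the methylthio member, -0.03 e, and the phenyl member, -0.03 e, about the same.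

One quantity is still open, the energy of the whole step. For the four members, in rising order of the reaction energy in electronic energy between the separate, relaxed molecules of the two sides at ωB97M-V/def2-TZVP//B3LYP-D3(BJ)/def2-SVP in the gas phase: the methoxy member, -16.3 kcal/mol; the methylthio member, -12.3 kcal/mol; the methyl member, -4.2 kcal/mol; the phenyl member, -2.5 kcal/mol. Does the reaction energy go along with the barrier here? Among the four members, in every pair except methoxy beside methylthio and methyl beside phenyl, where the barriers lie close together, the lower barrier in electronic energy above the reactant at its lowest located minimum at ωB97M-V/def2-TZVP//B3LYP-D3(BJ)/def2-SVP in the gas phase goes with the lower reaction energy between the separate, relaxed molecules of the two sides.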